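`CO[C:6](=[O:4])[N-:2][N+:9]#[C:3]c1ccc(C(F)(F)F)cc1>>CO[c:6]1[o:4][c:3](-c2ccc(C(F)(F)F)cc2)[n:9][n:2]1`
`COC(=O)C[C:3]#[N+:9][N-:2][C:6](OC)=[O:4]>>COC(=O)C[c:3]1[n:9][n:2][c:6](OC)[o:4]1`

The pair shown is made of two reactions of a single class: from left to right as drawn, a ring closure of an N-acyl nitrile imine to a 1,3,4-oxadiazole each time.

The single change between the two structures is the group on C3: a 4-(trifluoromethyl)phenyl group in the 4-(trifluoromethyl)phenyl member, a (methoxycarbonyl)methyl group in the (methoxycarbonyl)methyl member. On the left-hand side of each reaction stands an open chain. C3 is triple-bonded to N9, N9 carries a positive formal charge and is joined to N2, and N2 carries a negative formal charge and is joined to C6. C6 bears O4 as a carbonyl oxygen and also bears a methoxy group. On the right-hand side stands a neutral five-membered ring of O4, C3, N9, N2 and C6. The new bond C3-O4 forms and closes this ring, and no bond breaks. In the drawn product, C3-N9 drops to a double bond, C6-O4 drops to a single bond and N2-C6 rises to a double bond; the two formal charges are gone. The varied group stands on C3 on both sides, directly on an atom whose bonds change. In the 4-(trifluoromethyl)phenyl member, the atom bonded to C3 is a benzene ring carbon, and the trifluoromethyl group stands further off, para to that carbon. In the (methoxycarbonyl)methyl member, the atom bonded to C3 is a methylene carbon, and the ester group stands one atom further off, on that methylene carbon.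

Either member's reaction energy is a difference between the reactant and the product, each at its lowest located minimum: right-hand side less left-hand side; the four reaction energies are computed at B3LYP-D3(BJ)/def2-SVP for the gas phase; neither kind of energy has structures of its own: structures and harmonic frequencies are those of B3LYP-D3(BJ)/def2-SVP; lower means more negative or less positive, and a lower member is named only where the two differ by more than 1.0 kcal/mol; free energy is meant at 298.15 K, with each molecule as an ideal gas at 1 atm. In electronic energy the reaction energy of the 4-(trifluoromethyl)phenyl member is -24.8 kcal/mol and that of the (methoxycarbonyl)methyl member -23.4 kcal/mol: the 4-(trifluoromethyl)phenyl member is lower in reaction energy by 1.4 kcal/mol. The 4-(trifluoromethyl)phenyl member has a reaction energy of -21.0 kcal/mol in free energy, the (methoxycarbonyl)methyl member one of -19.1 kcal/mol, so that the 4-(trifluoromethyl)phenyl member lies 1.9 kcal/mol lower. Subtracting the 4-(trifluoromethyl)phenyl member's reaction energy from the (methoxycarbonyl)methyl member's gives the energy of a formal exchange: the (methoxycarbonyl)methyl member's reaction forwards, the 4-(trifluoromethyl)phenyl member's backwards. The 4-(trifluoromethyl)phenyl member's reaction energy shifts by +3.8 kcal/mol between electronic energy and free energy; the (methoxycarbonyl)methyl member's shifts by +4.3 kcal/mol; the difference reads +1.4 kcal/mol in electronic energy and +1.9 kcal/mol in free energy and so changes by 0.5 kcal/mol. For 56 pairs from 53 reactions of the class, 0.3 kcal/mol is the median size of a difference's change, 3.7 kcal/mol that of a reaction energy's shift; in eight pairs out of ten the change is 0.7 kcal/mol or less; a lower member can be named in electronic energy in 30 pairs: in free energy the same member is lower in 29, the other in none, and the call is too close in 1; this pair is part of that count. In the case of one more pair from this class, take the difference as it stands in electronic energy and use that value in free energy: eight pairs out of ten stay within 0.7 kcal/mol; the lower member stays the lower in 29 of 30 pairs that can be ranked; the 0.3 kcal/mol of a difference compares with 3.7 kcal/mol for a reaction energy on its own: at least double; what is measured is the change of the kind of energy, not the error of the harmonic treatment. In this pair the difference changes by 0.5 kcal/mol, within the rule's 0.7 kcal/mol; the ranking is the same both times: the 4-(trifluoromethyl)phenyl member lies lower in electronic energy and in free energy.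

How often such an estimate holds was counted on some computed cases of the class; for further cases it may hold less often.

The electronic reaction energies are better taken from ωB97M-V/def2-TZVP, which on the same geometries gives -34.9 kcal/mol for the 4-(trifluoromethyl)phenyl member and -32.1 kcal/mol for the (methoxycarbonyl)methyl member.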